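`C/[N:6]=[N+:3](\C)[N-:4]C(=O)C(F)(F)F.COC[C:2]#[CH:5]>>COC[C:2]1=[CH:5][N:4](C(=O)C(F)(F)F)[N:3](C)[N:6]1C`

`C/[N:6]=[N+:3](\C)[N-:4]C(=O)C(F)(F)F.c1ccc([C:2]#[CH:5])nc1>>C[N:6]1[N:3](C)[N:4](C(=O)C(F)(F)F)[CH:5]=[C:2]1c1ccccn1`

The two reactions shown share their class: either one, taken from left to right as drawn, is a 1,3-dipolar cycloaddition of an azimine to an alkyne.

The one change between the two drawings is the group on C2: the methoxymethyl member carries a methoxymethyl group there, the 2-pyridyl member a 2-pyridyl ring.

The left-hand side of each reaction has two separate molecules. One is the azimine, a chain of three nitrogens, N6, N3 and N4, with a methyl group on N6, a methyl group on N3 and a trifluoroacetyl group on N4. N6-N3 is drawn as a double bond, N3 bears a formal plus charge and N4 a formal minus charge. The other molecule is a terminal alkyne, with a triple bond between C2 and C5 and a hydrogen on C5.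

The right-hand side has one molecule: a five-membered ring running C2, C5, N4, N3, N6 and back to C2, with no formal charges. It has two bonds that the left-hand side lacks, N6-C2 and N4-C5. No bond is gone outright: C2-C5 drops to a double bond and N6-N3 drops to a single bond.

The changed group sits directly on C2 on each side. On the left, C2 is an alkyne carbon; on the right, it is a ring carbon bonded to N6. In the methoxymethyl member, a methylene carbon links the group to C2, and the oxygen is the next atom along. In the 2-pyridyl member, a ring carbon links the group to C2, and the ring nitrogen is bonded to that carbon.

The four numbers rest on the structures optimised at B3LYP-D3(BJ)/def2-SVP; which member has the lower, that is the more negative, reaction energy is said only for differences above 1.0 kcal/mol; gas phase and electronic energy are common to the four reaction energies; for both members the reaction energy is taken between the separate, relaxed molecules of the two sides, right-hand side less left-hand side.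

At B3LYP-D3(BJ)/def2-SVP the reaction energy of the methoxymethyl member is -68.1 kcal/mol and that of the 2-pyridyl member -68.9 kcal/mol; the two differ by 0.8 kcal/mol: too close to call.

The methoxymethyl member has a reaction energy of -64.2 kcal/mol at ωB97M-V/def2-TZVP, the 2-pyridyl member one of -65.4 kcal/mol: the 2-pyridyl member is lower in reaction energy by 1.2 kcal/mol.

Run the 2-pyridyl member's reaction forwards and the methoxymethyl member's backwards, on paper: the energy of that exchange is the 2-pyridyl member's reaction energy less the methoxymethyl member's.

The shifts from B3LYP-D3(BJ)/def2-SVP to ωB97M-V/def2-TZVP are +3.9 kcal/mol (the methoxymethyl member) and +3.5 kcal/mol (the 2-pyridyl member); with its sign, the difference is -0.8 kcal/mol before and -1.2 kcal/mol after the change, 0.4 kcal/mol apart.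

For this class the count runs over 570 pairs, which draw on 377 reactions: by size, reaction energies shift by 1.6 kcal/mol in the median and differences change by 1.1 kcal/mol; eight in ten differences change by no more than 2.0 kcal/mol; for the 447 pairs that can be ranked at B3LYP-D3(BJ)/def2-SVP, the ranking at ωB97M-V/def2-TZVP is the same in 417, reversed in 1 and too close to call in 29; this pair is one of the pairs counted for the class.

For a pair of the class that was not counted, the difference at B3LYP-D3(BJ)/def2-SVP is kept as the estimate at ωB97M-V/def2-TZVP, with 2.0 kcal/mol either way covering eight cases out of ten; the ranking is kept in 417 of 447 ranked pairs; for a single reaction energy the median shift is 1.6 kcal/mol: above a difference's 1.1 kcal/mol, yet under twice that; the counts compare one setting with the other and give no verdict on either level.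

Carried over unchanged, this pair's difference would be off by 0.4 kcal/mol, within the 2.0 kcal/mol allowed; and a ranking is possible at ωB97M-V/def2-TZVP (the 2-pyridyl member lower) but not at B3LYP-D3(BJ)/def2-SVP.

How often such an estimate holds was counted on some computed cases of the class; for further cases it may hold less often.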